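`C[n:4]1[n:1][n:3][c:5](-c2ccccc2C2CC2)[n:6]1`

The question is which bonds of the tetrazole are gone on the product side of this step, between which labelled atoms, and what each molecule on the two sides is.

A methyl group sits on N4 and a phenyl ring sits on C5 in the step `C[n:4]1[n:1][n:3][c:5](-c2ccccc2C2CC2)[n:6]1>>C[N-:4][N+:6]#[C:5]c1ccccc1C1CC1.[N:1]#[N:3]`. As drawn, from left to right, this step is a loss of dinitrogen from a 2-substituted tetrazole to a nitrile imine.

The reactant, `C[n:4]1[n:1][n:3][c:5](-c2ccccc2C2CC2)[n:6]1`, is built on a five-membered ring of four nitrogens and one carbon. In that ring N4 is bonded to N1 and N6, N1 to N3, and C5 to N3 and N6. The phenyl ring on C5 carries a cyclopropyl group on the carbon next to its point of attachment, while N1, N3 and N6 carry no group at all. Two bonds break, C5-N3 and N4-N1, and both lie in the ring. No new bond joins two atoms that were apart in the reactant. N1-N3 and C5-N6, neighbours in the ring, are drawn as triple bonds on the product side.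

The product side holds two molecules. One is `[N:1]#[N:3]`, dinitrogen, made up of N1 and N3. The other is `C[N-:4][N+:6]#[C:5]c1ccccc1C1CC1`, an open chain that runs from the methyl group to N4, then N6, then C5, then the phenyl ring. In this chain N4 bears a formal negative charge and N6 a formal positive charge.

All energies are electronic energies in the gas phase; reaction energies are differences between the separate, relaxed molecules of the two sides; only the level of the energy changes: the geometries are those of B3LYP-D3(BJ)/def2-SVP. At M06-2X/def2-TZVP this step's reaction energy is 22.0 kcal/mol; at ωB97M-V/def2-TZVP it is 25.9 kcal/mol; the shift is +3.9 kcal/mol. Over 274 counted steps of this class, the same change of level shifts the reaction energy by +3.6 kcal/mol in the median, by +3.0 kcal/mol to +5.4 kcal/mol in eight of ten; this step is among those counted and lies inside that span. On a further step of the class, add 3.6 kcal/mol to its reaction energy at M06-2X/def2-TZVP to estimate the one at ωB97M-V/def2-TZVP, give or take 1.8 kcal/mol (how far the span above reaches from its median); such a margin covers the move from one level to the other and says nothing of the error left at the second. Applied to this step, the rule turns 22.0 kcal/mol into 25.6 kcal/mol (plus 3.6 kcal/mol), where ωB97M-V/def2-TZVP gives 25.9 kcal/mol, a gap of 0.3 kcal/mol, inside the margin.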